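The ring in which the bonds change in `C[C:8]([CH:4]=[CH2:9])=[CH2:7].COC(=O)[C:2](Cl)=[CH2:1]>>COC(=O)[C@:2]1(Cl)[CH2:9][CH:4]=[C:8](C)[CH2:7][CH2:1]1` has six atoms: C9, C4, C8, C7, C1 and C2. Four of them, C7, C8, C4 and C9, make up the carbon chain of the open-chain diene, with a methylene end at C7 and another at C9. C8, an inner carbon of the diene, carries a methyl group, and C4 carries one hydrogen. The remaining two, C1 and C2, are the alkene carbons of an acrylate ester: C1 is a methylene end, and C2 carries a chlorine atom and the methoxycarbonyl group. C9-C2 forms at one end of the chain and C7-C1 forms at the other. Each of C9-C4, C8-C7 and C2-C1 drops to a single bond, and C4-C8 rises to a double bond. The product holds a new ring of six carbon atoms, in which C2 is a stereocentre bonded to chlorine, the ester carbon, C9 and C1.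

A card (a summary in numbers, counted over reactions of one class) of this reaction's class rests on 42 reactions that we have computed ourselves; each is, as drawn, a Diels-Alder reaction; without exception they pair a 2-substituted open-chain diene with a 1,1-disubstituted alkene; of each the card counts the path that puts the dienophile's carbonyl, cyano or nitro group endo (under the diene, towards its two inner carbons) and places the carbon that bears it 1,4 to the diene's substituted carbon on the new ring. The setting: electronic energy, ωB97M-V/def2-TZVP//B3LYP-D3(BJ)/def2-SVP, the gas phase; a barrier is measured from the separated molecules. Eight of ten barriers of the card lie between 12.9 kcal/mol and 18.7 kcal/mol; the median is 16.1 kcal/mol. The card's test on itself: each member is left out in turn and given the median of the others; the mean absolute error is 1.8 kcal/mol, and 60% of the estimates lie within two kcal/mol. The estimate for this reaction is 16.1 kcal/mol: the median of the members beside it. For this reaction the calculation gives a barrier of 16.5 kcal/mol. This reaction's barrier falls inside the span of eight of ten of the card's barriers. At 0.4 kcal/mol too low, the estimate's miss is smaller than the card's mean error of 1.8 kcal/mol. At the saddle point, C9-C2: between 2.52 Å and 2.87 Å in eight of ten of the card's reactions, 2.70 Å by the card's estimate, 2.59 Å in the calculation; C7-C1: between 1.97 Å and 2.08 Å in eight of ten of the card's reactions, 2.02 Å by the card's estimate, 2.02 Å in the calculation. Which of the two forming bonds is the longer, the estimate has right: C9-C2.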